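`CC[C:1](CC(=O)C(F)(F)F)([CH2:6]C)[S@@:3](C)=[O:5]`

Take the bonds to be made and broken, H6-O5, H6-C6 and C1-S3, and read them in the reaction as drawn: `CC[C:1](CC(=O)C(F)(F)F)([CH2:6]C)[S@@:3](C)=[O:5]>>CC/[C:1](CC(=O)C(F)(F)F)=[CH:6]/C.C[S:3][OH:5]`. As drawn, from left to right, this step is a sulfoxide syn elimination.

What do you have on the left? One molecule, a sulfoxide. Its sulfur, S3, carries a methyl group, is double-bonded to the oxygen O5, and has its third bond to C1. The drawing gives S3 a defined configuration.

What sits at C1? You find no hydrogen on that carbon. Besides S3 it bears an ethyl group, the carbon C6, and a methylene group attached to a ketone, whose carbonyl carbon carries a trifluoromethyl group. Now look at C6. It is a methylene carbon with a methyl group, one unnamed hydrogen and H6. With its methyl group, C6 makes up a second ethyl group on C1.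

Which changes does the arrow ask for? H6-C6 breaks, and C1-S3 breaks. H6-O5 forms, on the oxygen that S3 carries. C6-C1 rises to a double bond, and S3-O5 drops to a single bond.

How many molecules stand on the right? Two. One is an alkene: C1 bears the ethyl group and the methylene group of the ketone arm, and C6 bears the methyl group and its unnamed hydrogen. In the other, a small molecule, S3 bears the methyl group and O5, and O5 bears the former H6.

Both barriers count from the reactant at its lowest located minimum, at B3LYP-D3(BJ)/def2-SVP, with geometries and harmonic frequencies of that level, as an ideal gas at 298.15 K and 1 atm; in this class one molecule passes through the saddle point. Three terms lead from the electronic barrier to the free energy of activation: zero-point energy, thermal enthalpy, and minus the temperature times the entropy, each as a change. This step shows 22.9 kcal/mol as electronic barrier and 17.3 kcal/mol in free energy, hence a correction of -5.6 kcal/mol. -1.6 kcal/mol is the entropy term by itself: translation and nearly all rotation of the single molecule carry through to the saddle point unchanged. 127 steps counted for the class: a median correction of -4.1 kcal/mol, four in five between -5.0 kcal/mol and -3.4 kcal/mol; this step's correction lies under that range. For a further step of the class: its electronic barrier less 4.1 kcal/mol, margin 0.9 kcal/mol: enough in at least four of five counted steps. Here: 18.8 kcal/mol with the median correction, 17.3 kcal/mol by the calculation: 1.5 kcal/mol apart, outside the margin. With the geometries unchanged, a better level, ωB97M-V/def2-TZVP, gives this step an electronic barrier of 34.4 kcal/mol.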